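The bonds to be made and changed are read from the reaction as drawn, `CC(=O)[N-:3][N+:9](C)=[CH2:2].COC(=O)O[CH:7]=[CH2:6]>>COC(=O)O[C@H:7]1[CH2:2][N:9](C)[N:3](C(C)=O)[CH2:6]1`. As drawn, from left to right, this step is a 1,3-dipolar cycloaddition of an azomethine imine to an alkene. C2-C7 and N3-C6 are the two new bonds on the product side. The left side holds two molecules. The azomethine imine `[CH2:2]=[N+:9](C)[N-:3]C(C)=O` contains a chain of three atoms, C2, N9 and N3: C2 is a methylene end doubly bonded to N9, N9 carries a formal positive charge and a methyl group, and N3 carries a formal negative charge and an acetyl group. The alkene `[CH2:6]=[CH:7]OC(=O)OC` is methyl vinyl carbonate: C7 bears one hydrogen and the oxygen of the methoxycarbonyloxy group, and C6 is the methylene end. The product `COC(=O)O[C@H:7]1[CH2:2][N:9](C)[N:3](C(C)=O)[CH2:6]1` is one neutral molecule with a saturated five-membered ring, in the order C7, C2, N9, N3, C6. C2-N9 drops to a single bond, and C7-C6 drops to a single bond. The formal charges on N3 and N9 are gone. N3 now has three bonds, to N9, C6 and the acetyl carbon. C7 is a stereocentre in the product, drawn with a defined configuration.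

All energies are electronic energies in the gas phase; a reaction energy is the difference between the separate, relaxed molecules of the two sides; only the level of the energy changes: the geometries are those of B3LYP-D3(BJ)/def2-SVP. From B3LYP-D3(BJ)/def2-SVP to B3LYP-D3(BJ)/def2-TZVP this step's reaction energy goes from -48.6 kcal/mol to -40.5 kcal/mol; the shift is +8.1 kcal/mol. In this class, with 238 steps counted, shifts run from +8.0 kcal/mol to +10.1 kcal/mol in eight cases of ten, with a median of +8.8 kcal/mol; this step is among those counted and lies inside that span. For a further step of this class, add 8.8 kcal/mol to the value at B3LYP-D3(BJ)/def2-SVP, and the result estimates its reaction energy at B3LYP-D3(BJ)/def2-TZVP; the margin is 1.3 kcal/mol, that span's farthest reach from its median; that margin is on the change of level alone. This step by the rule: -48.6 kcal/mol plus 8.8 kcal/mol comes to -39.8 kcal/mol; the value computed at B3LYP-D3(BJ)/def2-TZVP is -40.5 kcal/mol, a gap of 0.7 kcal/mol, inside the margin.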